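`[Pd:2]([Cl:5])([C@H:6](C(OC)=O)[CH2:4]c1cc2c(=O)c(c([nH]c2cc1OC)C)-c1ccccc1)<-[P:1](C)(C(C)(C)C)C(C)(C)C`

Start with the groups next to the metal: C6 sits on Pd2 and carries a methyl ester, and its neighbour C4 carries H4 and a quinolone, a fused pair of rings with a ring ketone, a ring nitrogen bearing its hydrogen, and methoxy, methyl and phenyl groups around the edge. Here is the step, an alkylpalladium chloride turning into an alkene complex of a palladium hydride: `[Pd:2]([Cl:5])([C@H:6](C(OC)=O)[CH2:4]c1cc2c(=O)c(c([nH]c2cc1OC)C)-c1ccccc1)<-[P:1](C)(C(C)(C)C)C(C)(C)C>>[PdH:2]<-1(<-[CH:6](=[CH:4]1c1c(OC)cc2c(c(=O)c(-c3ccccc3)c(C)[nH]2)c1)C(=O)OC)([Cl:5])<-[P:1](C(C)(C)C)(C)C(C)(C)C`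

Arrows mark ligand atoms that lend electrons to the metal, and neighbouring carbons with arrows are held side-on as one unit. The step is a beta-hydride elimination at palladium. In the starting complex Pd2 carries di-tert-butylmethylphosphine and chloride. Both geometries and energies were taken from OrbMol v2 (a neural network potential). By the drawing, Pd2-H4 forms, and C4-H4 breaks; C4 joins Pd2 as part of the bound alkene.

The drawing leaves a few things open. Does anything hold H4 before it moves? The drawing leaves it out, but at the start H4 and C4 are already held by Pd2, an agostic contact. Which atoms face each other across the metal? At the start C6 stands across Pd2 from P1, at the end the former H4 from Cl5; rearranged forms were left out. How do the ester and the quinolone lie on the new alkene? At the end the two groups on the bound alkene stand on one side of the double bond.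

Next, the shape at the three points. How far does H4 travel, and when does it settle on the metal? In the first minimum C4-H4 is 1.22 Å, at the saddle point 1.66 Å, and Pd2-H4 goes from 1.55 Å at the saddle to 1.52 Å in the second minimum. Does C4 have to travel to reach the metal? Pd2-C4 is 2.27 Å in the first minimum and 2.24 Å at the saddle point. What becomes of the bond from the metal to C6? Pd2-C6 runs from 2.05 Å in the first minimum to 2.15 Å at the saddle and to 2.28 Å in the second minimum. When does the C6-C4 bond take on its alkene form? At the saddle point C6-C4 comes to 1.41 Å; it is 1.48 Å in the first minimum and 1.37 Å in the second minimum. Do the ligands that stay on the metal take part? Pd2-P1 is 2.37 Å in the first minimum, 2.32 Å in the transition state and 2.28 Å in the second minimum, and Pd2-Cl5 is 2.33 Å in the first minimum, 2.37 Å at the transition state and 2.41 Å in the second minimum.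

Now the energies. OrbMol v2 was fitted to ωB97M-V/def2-TZVPD; a small network trained at this level on like steps corrected the electronic energies. Every figure below comes from that corrected level. Numbers mean gas-phase electronic energy, counted from the starting minimum. The forward step takes a climb of 3.1 kcal/mol to the saddle point. The path started from a single initial conformer. Counted from the start, the final form is 1.2 kcal/mol higher. In one direction, forward or back, the barrier is near the error of the method. Zero-point energy is not part of the electronic energies, while a hydrogen moves in this step. One last line for your notes on this catalytic cycle. Only this one step of the cycle was computed.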